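`N#CC[N:7]=[N+:3]=[N-:9].C1CC1[C:5]#[CH:6]`

Take the bonds first. Two have to be made and none has to break: one runs from a nitrogen of the azide to C5 of the alkyne, the other from a second nitrogen to C6. The partners are `N#CC[N:7]=[N+:3]=[N-:9]` and `C1CC1[C:5]#[CH:6]`. Let me fix one convention now: by bond order is meant the Wiberg bond order in the IAO basis, by charge the IAO charge, at B3LYP-D3(BJ)/def2-SVP. With that settled, you can add the rest of the list: N3-N9 and C5-C6 both stay in place, and in each the bond order goes down.

Now read the structures. N7 carries the cyanomethyl group, N9 is the terminal nitrogen, and N3 stands between them. C5 carries the cyclopropyl ring, and C6 carries a hydrogen. Each partner has two different ends, so there are two ways to pair them. Where is the fork? On the substituted carbon at substituted nitrogen path, N7-C5 forms and N9-C6 forms, giving `N#CC[n:7]1[n:3][n:9][cH:6][c:5]1C1CC1`. On the substituted carbon at terminal nitrogen path, N7-C6 forms and N9-C5 forms, giving `N#CC[n:7]1[cH:6][c:5](C2CC2)[n:9][n:3]1`. The path names tell you which nitrogen meets C5, the substituted carbon. Both products are five-membered rings of three nitrogens and two carbons.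

That leaves three questions open. What do the new bonds look like at each transition state? How high is each barrier? And what differs between the two transition states?

Follow the substituted carbon at substituted nitrogen path to its saddle point. The optimised structure has 2.26 Å for N7-C5 and 2.14 Å for N9-C6 at the transition state of the substituted carbon at substituted nitrogen path. Now take the other pairing. Its saddle point shows 2.21 Å for N7-C6 and 2.20 Å for N9-C5 at the transition state of the substituted carbon at terminal nitrogen path.

Next, the energies. Energies are given in electronic energy at ωB97M-V/def2-TZVP//B3LYP-D3(BJ)/def2-SVP in the gas phase, unless something else is named, and a barrier is counted from the separated molecules. How high does each path reach? In the calculation, from the substituted carbon at substituted nitrogen path to the substituted carbon at terminal nitrogen path the barrier in electronic energy above the separated molecules at ωB97M-V/def2-TZVP//B3LYP-D3(BJ)/def2-SVP in the gas phase goes up by 1.4 kcal/mol, from 18.0 kcal/mol to 19.4 kcal/mol. With both numbers in front of you, the substituted carbon at substituted nitrogen path is favoured over the substituted carbon at terminal nitrogen path, of the paths computed.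

What sets the two saddle points apart? Start inside each one and ask how the two new bonds compare. N9-C6 at the transition state of the substituted carbon at substituted nitrogen path, 2.14 Å, is shorter than N7-C5, 2.26 Å. And on the other path? N7-C6 at the transition state of the substituted carbon at terminal nitrogen path, 2.21 Å, and N9-C5, 2.20 Å, are about the same, and N7-C6 and N9-C5 are about equally far along at the transition state of the substituted carbon at terminal nitrogen path. Where do the two structures stand along their paths? The transition state is early in both paths.

Now the charges, beginning with the two nitrogens that take up new bonds. Here, the two paths are about the same in the charge on N7 and the charge on N9, all at the transition state. Turn your attention, then, to the alkyne carbons, and keep in mind that C5 carries the cyclopropyl ring on both paths. What charges do they bear? The calculation has C5 with a charge of 0.01 e at the transition state of the substituted carbon at substituted nitrogen path and C6 with a charge of -0.23 e. Set beside them stand C6 with a charge of -0.21 e at the transition state of the substituted carbon at terminal nitrogen path and C5 with a charge of -0.03 e.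

What about the two products themselves? The reaction energy in electronic energy between the separate, relaxed molecules of the two sides at ωB97M-V/def2-TZVP//B3LYP-D3(BJ)/def2-SVP in the gas phase on the substituted carbon at substituted nitrogen path, -74.8 kcal/mol, and that on the substituted carbon at terminal nitrogen path, -74.4 kcal/mol, are about the same. For a last comparison, the barrier in electronic energy above the separated molecules at B3LYP-D3(BJ)/def2-SVP in the gas phase on the substituted carbon at substituted nitrogen path, 12.0 kcal/mol, is lower than that on the substituted carbon at terminal nitrogen path, 13.9 kcal/mol.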